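Start with the bonds that form and break, all in a single drawing: `[CoH:3]<-1(<-[CH2:1]=[CH:2]1CNc1sc(c(n1)N)C(c1ccc(C)cc1)=O)(<-[C-]#[O+])(<-[C-]#[O+])<-[C-:5]#[O+]>>[Co:3](<-[C-]#[O+])(<-[C-:5]#[O+])([CH2:1][CH2:2]CNc1sc(c(N)n1)C(c1ccc(cc1)C)=O)<-[C-]#[O+]`. C2-H3 forms while Co3-H3 and Co3-C2 turn into an agostic contact. The step is a hydride shift from cobalt to the inner carbon of a bound alkene. Now read what sits on the metal. Co3 holds H3 and, side-on, the alkene C1-C2, whose C2 carries a chain ending in a thiazole ring with an amino group and a methylbenzoyl group. In the starting complex Co3 holds three carbon monoxide ligands. Behind both geometries and energies stands a neural network potential named OrbMol v2; OrbMol v2 aims to copy ωB97M-V/def2-TZVPD, and a small network trained at that level on similar steps corrected both geometries and energies. Which atoms move? H3 travels from Co3 to C2, and in the drawing of the end Co3 holds C1 by a bond and keeps its carbonyl ligands.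

The drawing leaves questions open. Where does C5 stand on the metal? At the start C5 stands opposite H3 on Co3, and at the end it stands beside H3. Is the alkene ready for the shift? At the start the alkene is already lined up with the bond from Co3 to H3. What becomes of H3 and C2 at the metal? At the end H3 and C2 are held by Co3 in an agostic contact, which the drawing does not show. Which spin state do you have? All three points were calculated as singlets. How many ligand arrangements enter the picture? One arrangement of the ligands was computed.

Now follow the hydrogen through the three points. In the reactant form Co3-H3 is 1.48 Å, at the saddle point 1.49 Å, in the product form 1.74 Å. C2-H3 moves from 1.66 Å at the saddle to 1.17 Å in the product form. Co3-C2 passes from 2.21 Å in the reactant form to 2.13 Å at the saddle and to 2.22 Å in the product form. What happens to the old alkene? In the reactant form C2-C1 is 1.36 Å, at the saddle point 1.40 Å, in the product form 1.50 Å. And how does C1 attach to the metal? Co3-C1 is 2.08 Å at the saddle point and 1.96 Å in the product form. What about C5, the ligand you just placed? Co3-C5 is 1.80 Å in the reactant form, 1.78 Å in the transition structure and 1.78 Å in the product form. What shape does the moving hydrogen trace? At the saddle point the angle Co3-H3-C2 comes to 85°, and the angle C1-Co3-H3 measures 90° at the transition state.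

Turn now to the energies. The scale is gas-phase electronic energy, from the starting form. From the start you climb a barrier of 1.6 kcal/mol. The barrier belongs to one starting conformer. Where do you land past the top? The end lies 7.3 kcal/mol below the start. How far can you trust these figures? One barrier of the step, forward or back, lies near the error of the method. Zero-point energy is missing from the electronic energies, and a hydrogen moves in this step. And the rest of the molecule? No other reactive group of the molecule was tested. The calculation did not choose which carbon ends on cobalt; the drawing set it.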